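Of the bonds that have to be made and broken in `N[N:8](N[C:4](O)=[O:7])[C:1](=O)O>>N[N:8]1N[C@:4]1(O)[O:7][C:1](=O)O`, N8-C4 forms, C1-O7 forms and N8-C1 breaks. By its class are meant the steps of two public data sets, computed anew, that share its pattern of bonds formed, broken and changed in order between the same elements. The reactant is built on a chain of three nitrogen atoms, with N8 in the middle. One end of the chain is an amino group on N8; the other end is a nitrogen with one hydrogen, and this nitrogen carries C4. N8 also bears C1, so the reactant holds two carboxyl groups, each on a nitrogen of the chain. C1 has a carbonyl oxygen and a hydroxyl group besides its bond to N8. C4 has a hydroxyl group and the carbonyl oxygen O7 besides its bond to the chain nitrogen. N8 and C4 stand one nitrogen atom apart, and C1 and O7 belong to different carboxyl groups. In the same step, C4-O7 drops to a single bond. The group built on C1 thus passes from N8 to O7, and N8 takes up C4 in its place. At the saddle point the reacting atoms N8, C4, O7 and C1 form a ring of four atoms. The product `N[N:8]1N[C@:4]1(O)[O:7][C:1](=O)O` has a new three-membered ring of N8, C4 and the nitrogen between them. C4 now bears N8, that ring nitrogen, its hydroxyl group and O7, all by single bonds, and it is drawn with a defined configuration. O7 bridges C4 and C1, and N8 keeps its amino group. Both structures are neutral as drawn. Electronic energies in the gas phase, barriers from the minimum at the reactant end of the path; both levels on geometries from B3LYP-D3(BJ)/def2-SVP. Between B3LYP/def2-SVP and B3LYP-D3(BJ)/def2-SVP this step's barrier moves by -0.3 kcal/mol: from 82.7 kcal/mol to 82.4 kcal/mol. Eight of ten of the 96 steps of its class computed alike show a move between -1.0 kcal/mol and +0.2 kcal/mol, with a median of -0.3 kcal/mol: this step lies inside that span. Between B3LYP/def2-SVP and B3LYP-D3(BJ)/def2-SVP the class's median move is small, -0.3 kcal/mol: on a next step of this class computed alike it is the allowance that counts: 0.7 kcal/mol around the barrier at B3LYP/def2-SVP with the median added, as in eight of ten or more of these steps. On this step itself 82.7 kcal/mol with the median added gives 82.4 kcal/mol, 0.0 kcal/mol from the 82.4 kcal/mol at B3LYP-D3(BJ)/def2-SVP: within that allowance; without the median added the miss is 0.3 kcal/mol; this step is itself among the 96 steps counted.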